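Question: which bonds does the step `C[C:1](C)=[O+:4][O-:5].c1coc(C[NH2:9])c1>>C[C:1](C)([O:4][OH:5])[NH:9]Cc1ccco1` make and break, and what does the calculation find for its two sides?

Two methyl groups sit on C1 of the carbonyl oxide `C[C:1](C)=[O+:4][O-:5]`, and a furylmethyl group sits on N9 of the amine `c1coc(C[NH2:9])c1`. The step drawn here, read from left to right, is an addition of an N-H bond across a carbonyl oxide.

The reacting atoms are C1, O4 and O5 of the first molecule and N9 and H9 of the second. As drawn, C1 is doubly bonded to O4, which bears a positive formal charge, and O5, singly bonded to O4, bears a negative one. N9 is a primary amine nitrogen with two hydrogens, one of them named H9, and a methylene group links it to the five-membered ring at the carbon beside the ring oxygen. The product side is the single molecule `C[C:1](C)([O:4][OH:5])[NH:9]Cc1ccco1`. Its new bonds are C1-N9, between the carbon of the oxide and the amine nitrogen, and O5-H9, between the terminal oxygen and the hydrogen from the amine. The bond that is gone is N9-H9. C1-O4 drops to a single bond, and C1 is now a saturated carbon with four single bonds. O5 ends a hydroperoxy group, N9 is a secondary amine nitrogen with one hydrogen, and the product as drawn bears no formal charges.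

A single level serves throughout, B3LYP-D3(BJ)/def2-SVP in the gas phase, for geometries and harmonic frequencies too; the two reaction energies told here are taken between the separate, relaxed molecules of the two sides, as the product side's energy less the reactant side's; throughout this class two molecules become one; for the free energies every species is an ideal gas at 1 atm and 298.15 K; the entropy term is minus the temperature times the change of entropy, product side less reactant side, a plus sign for entropy lost. The correction of this step is +17.1 kcal/mol: its reaction energy is -45.1 kcal/mol in electronic energy and -28.0 kcal/mol in free energy. Two molecules end as one, so free motion has turned into vibration: the entropy term alone comes to +14.4 kcal/mol; zero-point energy and thermal enthalpy account for the other +2.7 kcal/mol of the correction. For the 30,148 computed steps of whatever class in which two molecules become one, the largest with 28 non-hydrogen atoms, the corrections have +18.1 kcal/mol as their median, and four in five of them lie from +16.0 kcal/mol to +19.8 kcal/mol; for a step whose class is not counted, that gives the rule by the count of molecules: electronic reaction energy plus 18.1 kcal/mol, margin 2.1 kcal/mol. The margin is too narrow for some kinds of joining, though, whose correction is only about 15 kcal/mol. The 41 steps counted for this class have their median correction at +15.8 kcal/mol, and four in five of the corrections lie between +13.9 kcal/mol and +17.2 kcal/mol; the step told here stands inside that range. The reaction energy in free energy of a further step of this class is estimated as its electronic reaction energy plus 15.8 kcal/mol, the margin being 1.9 kcal/mol, the greatest distance from the median inside that range; at least four in five of the counted steps lie within it; a margin here is on the correction alone, not on the reaction energy's own accuracy. This step by the count of molecules: -27.0 kcal/mol, against -28.0 kcal/mol from the calculation, a gap of 1.0 kcal/mol, inside the count's margin of 2.1 kcal/mol. The class's rule, worked likewise: -45.1 kcal/mol plus 15.8 kcal/mol gives -29.3 kcal/mol, and that lies 1.3 kcal/mol from the computed -28.0 kcal/mol, inside the class's margin of 1.9 kcal/mol; on this step the rule by the count of molecules is the closer of the two.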